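`C/[N+:8]([O-:9])=[CH:1]/c1ccc(F)cc1.CC(=O)[C:6]#[CH:5]>>CC(=O)[C:6]1=[CH:5][C@@H:1](c2ccc(F)cc2)[N:8](C)[O:9]1`

Of the two new bonds, the one between the nitrone carbon and the terminal carbon of the alkyne and the one between the nitrone oxygen and the alkyne carbon bearing the acetyl group, which has come furthest in bond order at the transition state?

As drawn, an N-methyl nitrone carrying a fluorophenyl group meets an alkyne carrying an acetyl group, and a ring of five atoms closes. The bonds C1-C5 and O9-C6 form.

For the nitrone and the alkyne, at the reactant end of the path the two partners lie side by side in one complex.

The Wiberg bond orders (IAO basis, at B3LYP-D3(BJ)/def2-SVP) of the bonds that change, each at the reactant end of the path, at the transition state and at the product end: C1-C5 0.00, 0.42, 0.99; O9-C6 0.00, 0.27, 1.04; C1-N8 1.50, 1.28, 0.98; C5-C6 2.83, 2.41, 1.73; N8-O9 1.27, 1.25, 0.93.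

C1 is the nitrone carbon next to the fluorophenyl ring, C5 the alkyne carbon bearing hydrogen, and C6 the alkyne carbon bonded to the acetyl group; at the transition state C1-C5, which forms, has gone through 42% of its change in bond order, the most among the bonds that form or break, and O9-C6, which forms, through 25%, the least.

A synchronicity of 1 would mean that the bonds that form or break (C1-C5 and O9-C6) have all gone through the same share of their change in bond order at the transition state; it is 0.75, and the bonds that only change their order are not counted in it.

Atom by atom, the IAO charge, at B3LYP-D3(BJ)/def2-SVP, in e at the reactant end of the path, the transition state, the product end: C1 -0.09, -0.02, -0.01; N8 0.27, 0.19, -0.08; O9 -0.53, -0.42, -0.28; C5 -0.16, -0.22, -0.19; C6 -0.07, -0.03, 0.13.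

O9 is the oxygen drawn with a formal negative charge on the nitrone, bonded to the positively drawn N8, and the largest shift toward positive charge among the labelled atoms on the way to the transition state is O9's: 0.11 e.

Most of the shift in charge on the labelled atoms comes after the transition state.

Reactant end of the path, transition state, product end: in that order, the sum of the Wiberg orders of the changing bonds that end at one atom: O9 (O9-C6 and N8-O9): 1.27, 1.52, 1.97, the transition state's neither the lowest nor the highest of the three by as much as 0.10.

For the closure of the ring through C1-C5 and O9-C6 the calculation gives a barrier in electronic energy above the separated molecules at ωB97M-V/def2-TZVP//B3LYP-D3(BJ)/def2-SVP in the gas phase that comes to 11.4 kcal/mol.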